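In `c1ccc([C:3]#[N+:1][CH2-:5])cc1.C1COC([C:8]#[CH:9])O1>>c1ccc([C:3]2=[N:1][CH2:5][C:8](C3OCCO3)=[CH:9]2)cc1`, a phenyl ring sits on C3 of the ylide, next to N1, and a dioxolane ring sits on C8 of the alkyne, bonded through its carbon between the two oxygens. The step drawn here, read from left to right, is a 1,3-dipolar cycloaddition of a nitrile ylide to an alkyne. The ylide `[CH2-:5][N+:1]#[C:3]c1ccccc1` is a three-atom chain: C3 is triply bonded to N1, which bears the formal positive charge, and N1 is singly bonded to C5, a methylene end with the formal negative charge. The alkyne `[CH:9]#[C:8]C1OCCO1` has its triple bond between C8 and C9, and C9 is the terminal carbon, with one hydrogen. Two bonds form: C3-C9 joins the phenyl-bearing end of the ylide to the terminal alkyne carbon, and C5-C8 joins the methylene end to the alkyne carbon that bears the dioxolane ring. N1 lies in neither new bond. The product `[CH:9]1=[C:8](C2OCCO2)[CH2:5][N:1]=[C:3]1c1ccccc1` holds a new five-membered ring of C3, N1, C5, C8 and C9, and carries no formal charges: C3 bears the phenyl ring and a double bond to N1, C5 is a ring methylene, C8 bears the dioxolane ring and a double bond to C9, and C9 bears its hydrogen. On geometries from B3LYP-D3(BJ)/def2-SVP throughout: electronic energies in the gas phase, with barriers from the complex of the two partners. +1.2 kcal/mol: by so much this step's barrier moves from B3LYP-D3(BJ)/def2-SVP, 10.9 kcal/mol, to ωB97M-V/def2-TZVP, 12.1 kcal/mol. Among the 42 steps of its class computed alike the median move is +1.2 kcal/mol; between +0.4 kcal/mol and +1.8 kcal/mol lie eight of ten: this step lies inside that span. Take the barrier at B3LYP-D3(BJ)/def2-SVP of a next step computed alike and add the median of its class; the barrier at ωB97M-V/def2-TZVP should lie within 0.8 kcal/mol of that: of the steps counted, eight of ten or more bear that out. This step's own barriers, 10.9 kcal/mol at B3LYP-D3(BJ)/def2-SVP and 12.1 kcal/mol at ωB97M-V/def2-TZVP, differ by 1.2 kcal/mol; the class's median added gives a sum of 12.1 kcal/mol, 0.0 kcal/mol away: within the allowance. This step is itself among the 42 steps counted.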